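Take `c1ccc([N+:3](=[CH2:6])[O-:9])cc1.CC(=O)[C:8]#[CH:5]>>CC(=O)[C:8]1=[CH:5][CH2:6][N:3](c2ccccc2)[O:9]1` and look at what sits on the reacting atoms. N3 carries a phenyl ring and is bonded to O9 and to C6, a bare methylene carbon. In the other partner C8 bears an acetyl group, and C5 is the terminal alkyne carbon with its one hydrogen. As drawn, from left to right, this step is a 1,3-dipolar cycloaddition of a nitrone to an alkyne.

What has to change? Two bonds must form: C6-C5 and O9-C8. C6-N3 drops to a single bond, and C5-C8 drops from a triple bond to a double bond. The product holds a five-membered ring.

What might you expect from the drawing alone? The forecaster reasoned that the acetyl group would lower the empty orbital of the alkyne and concentrate it on C5. The forecaster mistakenly pictured the filled orbital of the nitrone as largest on C6, whereas in a nitrone it is largest on the oxygen. The forecaster thought that the phenyl ring would make the nitrone a weaker donor. The forecaster expected costs from lost conjugation with that ring and from bending of the alkyne. On that picture of the orbitals, the forecaster judged that the strong match of donor and acceptor would keep the barrier down.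

And the whole step? The forecaster reasoned that two pi bonds would be traded for two sigma bonds. A conjugated enone should also appear, with its carbon-carbon double bond inside the ring. The lost phenyl conjugation and the weak nitrogen-oxygen single bond should count against that. The forecaster argued that the weak pi bond of an alkyne would send the step strongly downhill.

Now you need numbers. For what comes next, unless something else is named, barriers are counted from the separated molecules and given in electronic energy, in the gas phase, at ωB97M-V/def2-TZVP//B3LYP-D3(BJ)/def2-SVP. How high is the climb? The calculation finds a barrier of 4.4 kcal/mol above the separated molecules, in electronic energy at ωB97M-V/def2-TZVP//B3LYP-D3(BJ)/def2-SVP in the gas phase. The blind forecast of 14.0 kcal/mol for the barrier in electronic energy above the separated molecules at ωB97M-V/def2-TZVP//B3LYP-D3(BJ)/def2-SVP in the gas phase proved 9.6 kcal/mol too high.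

Now go through the kinds of energy. Add the zero-point term and you reach a barrier of 5.6 kcal/mol above the separated molecules, in electronic energy with zero-point energy at ωB97M-V/def2-TZVP//B3LYP-D3(BJ)/def2-SVP in the gas phase. Next comes a barrier of 5.2 kcal/mol above the separated molecules, in enthalpy at ωB97M-V/def2-TZVP//B3LYP-D3(BJ)/def2-SVP in the gas phase. Turn to free energy and you meet a barrier of 18.3 kcal/mol above the separated molecules, in free energy (harmonic, 1 atm) at ωB97M-V/def2-TZVP//B3LYP-D3(BJ)/def2-SVP in the gas phase. Treat the low modes differently and you have a barrier of 19.1 kcal/mol above the separated molecules, in free energy (low modes after Grimme, 1 atm) at ωB97M-V/def2-TZVP//B3LYP-D3(BJ)/def2-SVP in the gas phase.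

What is a standard state? For dissolved molecules it is the fixed reference concentration, on the molar scale, at which every species enters a free energy. Change to that state and you arrive at a barrier of 17.2 kcal/mol above the separated molecules, in free energy (low modes after Grimme, 1 M) at ωB97M-V/def2-TZVP//B3LYP-D3(BJ)/def2-SVP in the gas phase.

Where does the count begin? The two partners also form a complex, and from that zero the calculation gives a barrier of 12.3 kcal/mol above the complex of the two partners, in electronic energy at ωB97M-V/def2-TZVP//B3LYP-D3(BJ)/def2-SVP in the gas phase. The same zero yields a barrier of 13.5 kcal/mol above the complex of the two partners, in free energy (low modes after Grimme, 1 M) at ωB97M-V/def2-TZVP//B3LYP-D3(BJ)/def2-SVP in the gas phase.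

Where does the step lead? The path shows a reaction energy that comes to -48.8 kcal/mol between the minima at the two ends of the path, in electronic energy at ωB97M-V/def2-TZVP//B3LYP-D3(BJ)/def2-SVP in the gas phase. The same minima show a reaction energy that comes to -48.1 kcal/mol between the minima at the two ends of the path, in electronic energy at B3LYP-D3(BJ)/def2-SVP in the gas phase. The separated species show a reaction energy that comes to -56.7 kcal/mol between the separate, relaxed molecules of the two sides, in electronic energy at ωB97M-V/def2-TZVP//B3LYP-D3(BJ)/def2-SVP in the gas phase. The blind forecast of -40.0 kcal/mol for the reaction energy in electronic energy between the separate, relaxed molecules of the two sides at ωB97M-V/def2-TZVP//B3LYP-D3(BJ)/def2-SVP in the gas phase proved 16.7 kcal/mol too high.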